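Look with me at the two molecules as they are drawn. The diene `CC[C:8]([CH:3]=[CH2:9])=[CH2:5]` has an ethyl group on C8, one of its two inner carbons, while the other inner carbon, C3, has only a hydrogen beside its chain neighbours. Its two ends, C9 and C5, are plain methylene groups. The partner `[CH2:7]=[CH2:6]` has nothing but hydrogens on C7 and C6.

What has to happen to reach `CC[C:8]1=[CH:3][CH2:9][CH2:7][CH2:6][CH2:5]1`? Two bonds form: C9-C7 forms and C5-C6 forms. C9-C3, C8-C5 and C7-C6 each drop to a single bond, and C3-C8 rises to a double bond. At the transition state the reacting atoms form a ring of six.

Now the question of the day. How high is the barrier of this step, and does that question have one answer? From where do you count, and with which method do you evaluate the energy?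

You need a convention before any number means anything. For this class, energies are given in electronic energy at ωB97M-V/def2-TZVP//B3LYP-D3(BJ)/def2-SVP in the gas phase, unless something else is named, and a barrier is counted from the separated molecules.

Under that convention the climb to the saddle point is a barrier in electronic energy above the separated molecules at ωB97M-V/def2-TZVP//B3LYP-D3(BJ)/def2-SVP in the gas phase that comes to 22.7 kcal/mol.

Is that the only starting point from which you may count? With the other starting point you quote a barrier in electronic energy above the complex of the two partners at ωB97M-V/def2-TZVP//B3LYP-D3(BJ)/def2-SVP in the gas phase that comes to 22.5 kcal/mol.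

How far apart do the two zeros lie at the level of the geometries themselves? There, the barrier in electronic energy at B3LYP-D3(BJ)/def2-SVP in the gas phase counted from the complex of the two partners and that counted from the separated molecules lie 0.1 kcal/mol apart, which counts as about the same. The depth of the complex is no sharp number here: in a double-zeta basis close partners borrow each other's basis functions, and that lowers both the complex and the transition state by a few kcal/mol against the separated molecules.

Next, keep every geometry as it is and change only the method. What does each one say? Set side by side, on the geometries optimised at B3LYP-D3(BJ)/def2-SVP, the saddle point's and those of the minima on both sides, the barrier in electronic energy above the separated molecules in the gas phase comes to 16.3 kcal/mol at B3LYP-D3(BJ)/def2-SVP, 18.4 kcal/mol at M06-2X/6-31G(d), 14.5 kcal/mol at PBE0-D3(BJ)/def2-SVP, 20.3 kcal/mol at ωB97X-D/def2-SVP and 22.7 kcal/mol at ωB97M-V/def2-TZVP.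

You can read these as steps away from the geometry's own method. In one direction, going from B3LYP-D3(BJ)/def2-SVP to PBE0-D3(BJ)/def2-SVP//B3LYP-D3(BJ)/def2-SVP, in electronic energy in the gas phase, lowers the barrier, counted from the separated molecules, by 1.8 kcal/mol. In the other direction, going from B3LYP-D3(BJ)/def2-SVP to M06-2X/6-31G(d)//B3LYP-D3(BJ)/def2-SVP, in electronic energy in the gas phase, raises the barrier, counted from the separated molecules, by 2.1 kcal/mol. Likewise, going from B3LYP-D3(BJ)/def2-SVP to ωB97X-D/def2-SVP//B3LYP-D3(BJ)/def2-SVP, in electronic energy in the gas phase, raises the barrier, counted from the separated molecules, by 3.9 kcal/mol.

What is left? The surroundings. With toluene as the medium, going from the gas phase to a conductor-like polarizable continuum model of toluene at B3LYP-D3(BJ)/def2-SVP, in electronic energy, moves the barrier, counted from the separated molecules, by 0.5 kcal/mol, which counts as about the same, and going from the gas phase to the SMD (solvation model based on density) continuum model of toluene at B3LYP-D3(BJ)/def2-SVP, in electronic energy, moves the barrier, counted from the separated molecules, by 0.4 kcal/mol, which counts as about the same. With acetonitrile, going from the gas phase to a conductor-like polarizable continuum model of acetonitrile at B3LYP-D3(BJ)/def2-SVP, in electronic energy, moves the barrier, counted from the separated molecules, by 0.9 kcal/mol, which counts as about the same, and going from the gas phase to the SMD (solvation model based on density) continuum model of acetonitrile at B3LYP-D3(BJ)/def2-SVP, in electronic energy, moves the barrier, counted from the separated molecules, by 0.2 kcal/mol, which counts as about the same.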